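A: Two ends of one chain meet in `C/[N:1]=[CH:8]/[N-:2][N+:3]#[C:4]c1cccc(C#N)c1>>C[n:1]1[cH:8][n:2][n:3][c:4]1-c1cccc(C#N)c1`. C4-N1 forms, and no drawn bond breaks.

B: What else changes in the drawing?

A: C8-N1 drops to a single bond, N2-C8 rises to a double bond, and C4-N3 drops from triple to double. On the left, N3 carries a formal plus charge and N2 a formal minus charge. The product has no formal charges and carries a five-membered ring.

B: Name the step.

A: The step drawn here, read from left to right, is a ring closure of an N-imidoyl nitrile imine to a 4H-1,2,4-triazole.

B: Then three questions are open. How high is the saddle point? How far does that number move as the kind of energy changes? From where is it counted?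

A: The setting, unless another is named: electronic energy, ωB97M-V/def2-TZVP//B3LYP-D3(BJ)/def2-SVP, the gas phase, with a barrier measured from the reactant at its lowest located minimum. On that footing, the closure costs a 4.6 kcal/mol barrier above the reactant at its lowest located minimum, in electronic energy at ωB97M-V/def2-TZVP//B3LYP-D3(BJ)/def2-SVP in the gas phase.

B: Start with the vibrations. Zero-point energy is the vibrational energy that a molecule keeps even in its lowest level. Where does the saddle point stand once that term is included?

A: With that term, the step shows a 4.1 kcal/mol barrier above the reactant at its lowest located minimum, in electronic energy with zero-point energy at ωB97M-V/def2-TZVP//B3LYP-D3(BJ)/def2-SVP in the gas phase.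

B: And enthalpy?

A: Enthalpy gives a 3.6 kcal/mol barrier above the reactant at its lowest located minimum, in enthalpy at ωB97M-V/def2-TZVP//B3LYP-D3(BJ)/def2-SVP in the gas phase.

B: What does the harmonic treatment give for free energy?

A: The step has a 5.2 kcal/mol barrier above the reactant at its lowest located minimum, in free energy (harmonic, 1 atm) at ωB97M-V/def2-TZVP//B3LYP-D3(BJ)/def2-SVP in the gas phase. In the other standard state, the closure shows a 5.2 kcal/mol barrier above the reactant at its lowest located minimum, in free energy (harmonic, 1 M) at ωB97M-V/def2-TZVP//B3LYP-D3(BJ)/def2-SVP in the gas phase.

B: And with the low modes treated after Grimme?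

A: That treatment yields a 4.8 kcal/mol barrier above the reactant at its lowest located minimum, in free energy (low modes after Grimme, 1 atm) at ωB97M-V/def2-TZVP//B3LYP-D3(BJ)/def2-SVP in the gas phase. The other standard state brings a 4.8 kcal/mol barrier above the reactant at its lowest located minimum, in free energy (low modes after Grimme, 1 M) at ωB97M-V/def2-TZVP//B3LYP-D3(BJ)/def2-SVP in the gas phase.

B: Now the zero of the count. Which starting points are there for a single molecule closing on itself?

A: Every barrier so far starts from the reactant at its lowest located minimum. The minimum at the reactant end of the path is a starting point of its own, and from there the climb comes out as a 4.4 kcal/mol barrier above the minimum at the reactant end of the path, in electronic energy at ωB97M-V/def2-TZVP//B3LYP-D3(BJ)/def2-SVP in the gas phase.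

B: Where does the step lead?

A: The closure has a -62.3 kcal/mol reaction energy between the minima at the two ends of the path, in electronic energy at ωB97M-V/def2-TZVP//B3LYP-D3(BJ)/def2-SVP in the gas phase. It also has a -53.5 kcal/mol reaction energy between the minima at the two ends of the path, in electronic energy at B3LYP-D3(BJ)/def2-SVP in the gas phase.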